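Notes to self: small molecule, so read it slowly. Start at the reactant end of the path, where no bond has started to change yet. The step as drawn: `COc1ccccc1[C:1]1=[CH:2][CH2:9][CH2:5]1>>COc1ccccc1[C:1]([CH:2]=[CH2:9])=[CH2:5]`. The step drawn here, read from left to right, is an electrocyclic ring opening of a cyclobutene.

The reactant, `COc1ccccc1[C:1]1=[CH:2][CH2:9][CH2:5]1`, is a four-membered carbon ring with one double bond in it and an aryl group on one of the two alkene carbons. Walking round the ring with the labels: C1 is double-bonded to C2, C2 is singly bonded to C9, C9 is singly bonded to C5, and C5 is singly bonded to C1. C1 bears no hydrogen. Its substituent is the aryl group, a benzene ring with a methoxy group ortho to the point of attachment. C2 bears one hydrogen. C9 and C5 are both methylene carbons, each with two hydrogens and no other group. So the one substituent on the reacting atoms stands on C1. C2 and C5 are its neighbours, and C9 is the one ring atom with no direct bond to C1.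

The product, `[CH2:9]=[CH:2][C:1](=[CH2:5])c1ccccc1OC`, is open-chain: four carbons in the order C5, C1, C2, C9, with a double bond at each end of the chain and a single bond in the middle. The aryl group stays on C1, an inner carbon of the diene. C2 is the other inner carbon, with its hydrogen. C5 and C9 are now the two terminal methylene ends.

Now bond by bond. C9-C5 breaks. It is the one bond lost, and in the drawn ring it lies across from C2-C1. C9-C2 rises to a double bond. C1-C5 rises to a double bond. C2-C1 drops to a single bond. All of this happens among the four carbons of the ring. No hydrogen moves: each carbon has the same hydrogens on both sides of the arrow. The benzene ring and the methoxy group are drawn the same on both sides, and neither structure has a formal charge.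

At B3LYP-D3(BJ)/def2-SVP in the gas phase: electronic energies, counted from the minimum at the reactant end of the path; a bond's progress is the share made of its change in Wiberg bond order between the path's two ends. 36.8 kcal/mol is the barrier, -2.3 kcal/mol the reaction energy. The saddle point in numbers: C9-C5 2.15 Å (bond order 0.61). The 210 steps of its class, computed alike, have a median of 45% for how far the breaking bond has come at the saddle point, and eight of ten lie between 41% and 49%; here it is 43%: this step lies inside that span. Cut in two at their median reaction energy, -9.5 kcal/mol, these steps part so: the more downhill half has its saddle points at a median of 46%, the other half at 43%: 3 points apart, the more downhill half the further along, but step by step no tie bears it out (a correlation of +0.08 between reaction energy and progress): in this class the two halves do not part clearly; this step is of the less downhill half. Three classes computed alike, in the order of their median reaction energies, each with that median and with the median of how far the bonds have come at its saddle points: a 1,3-dipolar cycloaddition of an azomethine ylide to an alkene, 258 steps: -43.0 kcal/mol, 27%; a transfer of two hydrogens from an amine borane to an imine, 36 steps: -19.1 kcal/mol, 38%; this step's class, 210 steps: -9.5 kcal/mol, 45%. In this step's class the bonds have come within 4 points of the class's median in eight of ten or more of the steps: so much to allow for on a next step of the class.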